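Right, let us look at the board and take the two partners one at a time. In `CC/[CH:2]=[N+:5](/C)[O-:7]`, C2 carries an ethyl group and one hydrogen, and its neighbour N5 carries a methyl group and O7. The formal charges sit on N5, positive, and on O7, negative. In `COC(=O)OC[C:3]#[CH:8]`, C8 is the terminal alkyne carbon with its hydrogen, and C3 carries a methylene group that leads through an oxygen to the methyl carbonate. The right side of the board reads `CC[C@H:2]1[N:5](C)[O:7][CH:8]=[C:3]1COC(=O)OC`.

Reading across, C2-C3 and O7-C8 are the two new bonds, and the product holds a five-membered ring of C2, C3, C8, O7 and N5. C2-N5 drops to a single bond, and C3-C8, drawn triple on the left, is drawn double on the right. The step drawn here, read from left to right, is a 1,3-dipolar cycloaddition of a nitrone to an alkyne.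

The saddle point and the minima on both sides were optimised at B3LYP-D3(BJ)/def2-SVP in gas phase, and at that saddle point the reacting atoms form a ring of five atoms. Every other level we take up is a single point on those structures. How high is the barrier at each level? What reaction energy comes with it? And how far does each barrier lie from the value at the geometry's own level?

Unless something else is named, an energy here is an electronic energy at B3LYP-D3(BJ)/def2-SVP in the gas phase and a barrier is counted from the separated molecules. We begin with a barrier of 7.0 kcal/mol at B3LYP-D3(BJ)/def2-SVP in the gas phase, in electronic energy, above the separated molecules. Across the step stands a -53.5 kcal/mol reaction energy at B3LYP-D3(BJ)/def2-SVP in the gas phase, in electronic energy, between the separate, relaxed molecules of the two sides.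

Now we keep the functional and exchange the basis set. This single point brings a barrier of 6.3 kcal/mol at B3LYP-D3(BJ)/6-31G(d)//B3LYP-D3(BJ)/def2-SVP in the gas phase, in electronic energy, above the separated molecules. Its counterpart across the step is a -55.4 kcal/mol reaction energy at B3LYP-D3(BJ)/6-31G(d)//B3LYP-D3(BJ)/def2-SVP in the gas phase, in electronic energy, between the separate, relaxed molecules of the two sides. Going from B3LYP-D3(BJ)/def2-SVP to B3LYP-D3(BJ)/6-31G(d)//B3LYP-D3(BJ)/def2-SVP, in electronic energy in the gas phase, moves the barrier, counted from the separated molecules, by 0.7 kcal/mol: the two values count as about the same.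

Next we exchange the functional and the basis set at once, on the same structures. The calculation now has a barrier of 14.3 kcal/mol at M06-2X/def2-TZVP//B3LYP-D3(BJ)/def2-SVP in the gas phase, in electronic energy, above the separated molecules. Across the step we write down a -50.2 kcal/mol reaction energy at M06-2X/def2-TZVP//B3LYP-D3(BJ)/def2-SVP in the gas phase, in electronic energy, between the separate, relaxed molecules of the two sides. Going from B3LYP-D3(BJ)/def2-SVP to M06-2X/def2-TZVP//B3LYP-D3(BJ)/def2-SVP, in electronic energy in the gas phase, raises the barrier, counted from the separated molecules, by 7.3 kcal/mol.

One more functional and basis set remain on the board. That single point comes out with a barrier of 13.2 kcal/mol at ωB97X-D/6-311+G(d,p)//B3LYP-D3(BJ)/def2-SVP in the gas phase, in electronic energy, above the separated molecules. Beside it we place a -51.9 kcal/mol reaction energy at ωB97X-D/6-311+G(d,p)//B3LYP-D3(BJ)/def2-SVP in the gas phase, in electronic energy, between the separate, relaxed molecules of the two sides. Going from B3LYP-D3(BJ)/def2-SVP to ωB97X-D/6-311+G(d,p)//B3LYP-D3(BJ)/def2-SVP, in electronic energy in the gas phase, raises the barrier, counted from the separated molecules, by 6.2 kcal/mol.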